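Exam question: trace the reaction `c1ccc([C:1]#[N+:7][S-:8])cc1.CO[C:2](C)=[CH2:5]>>CO[C@:2]1(C)[C:1](c2ccccc2)=[N:7][S:8][CH2:5]1` from its reactant end to its product end, and state how high its barrier stands and where its transition state lies.

The bonds to be made are C1-C2 and S8-C5. Each joins an end of one partner to an end of the other. C1-N7 drops from a triple to a double bond, and C2-C5 drops to a single bond.

One reactant, `[S-:8][N+:7]#[C:1]c1ccccc1`, is a three-atom chain running from C1, which carries the phenyl ring, through N7 to S8, with a formal positive charge on N7 and a formal negative charge on S8. The other reactant, `[CH2:5]=[C:2](C)OC`, has a methoxy group and a methyl group on C2, and C5 is its methylene end. C1 and S8 are the two ends of the chain, while C2 and C5 are the two ends of the double bond, so a ring closes between them.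

As drawn, from left to right, this step is a 1,3-dipolar cycloaddition of a nitrile sulfide to an alkene.

The product, `CO[C@@:2]1(C)[CH2:5][S:8][N:7]=[C:1]1c1ccccc1`, carries a five-membered ring in which sulfur and nitrogen are neighbours, and it is drawn with no formal charge. In it, C2 has four different neighbours: the methoxy oxygen, the methyl carbon, C1 and C5. S8 stands between N7 and C5. The phenyl ring on C1 is drawn alike on both sides.

Now to the path. Here the level is B3LYP-D3(BJ)/def2-SVP in the gas phase, energies are told in electronic energy and a barrier is measured from the complex of the two partners, save where something else is named. Charges are IAO charges and bond orders are Wiberg bond orders in the IAO basis. The atoms to watch are C1 and C2 on one side and S8 and C5 on the other. 2% into the stretch of the path in which the bonds change, the electronic energy at B3LYP-D3(BJ)/def2-SVP in the gas phase stands at 11.8 kcal/mol above the complex of the two partners; C1-C2 is 2.64 Å long (bond order 0.05), S8-C5 is 2.87 Å long (0.06).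

Where does the transition state lie? The transition state comes at 38% of the stretch of the path in which the bonds change.

How high does it stand? The calculation gives a 20.2 kcal/mol barrier at B3LYP-D3(BJ)/def2-SVP in the gas phase, in electronic energy, above the complex of the two partners. Beside it stands a 23.3 kcal/mol barrier at ωB97M-V/def2-TZVP//B3LYP-D3(BJ)/def2-SVP in the gas phase, in electronic energy, above the complex of the two partners.

How far have the bond changes come at that point? Judged by how far the bond changes have come at the transition state, 33% on average (under 40% early, over 60% late), the transition state is early; the per cent of the stretch says where it lies on the way, which is another measure. The path runs in one stage.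

The bonds to read again are C1-C2 and S8-C5. 98% into the stretch of the path in which the bonds change, the electronic energy at B3LYP-D3(BJ)/def2-SVP in the gas phase stands at 15.0 kcal/mol below the complex of the two partners; C1-C2 is 1.63 Å long (bond order 0.90), S8-C5 is 2.08 Å long (0.91). The point at 98% of that stretch is not the path's end: its energy stands 13.1 kcal/mol above the minimum at the product end of the path. In the calculation the step has a reaction energy of -28.1 kcal/mol at B3LYP-D3(BJ)/def2-SVP in the gas phase, in electronic energy, between the minima at the two ends of the path. B3LYP-D3(BJ)/def2-SVP puts this step's reaction energy too high: on the same geometries ωB97M-V/def2-TZVP gives -38.5 kcal/mol.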